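What becomes of the carboxylic acid group in this step, and how far is the step's barrier corrected?

Start with the drawing, `[H]/[O+:7]=[C-:9]/[CH:6](N)[C:1](=O)O>>N/[CH:6]=[C:9](\[OH:7])[C:1](=O)O`, and with what sits on each reacting atom. C6 carries an amino group, one hydrogen and C1, the carbon of a carboxylic acid group. Beside it stands C9, which carries a formal negative charge and has two neighbours, C6 and O7. O7 carries a formal positive charge and one hydrogen, and a double bond joins it to C9.

A carbon-carbon bond forms, a carbon-carbon bond breaks, a carbon-carbon single bond becomes a double bond and a carbon-oxygen double bond becomes a single bond: this step and the other members of its class, steps that start from one molecule, taken from a public data set and computed anew, share this pattern of bonds. The sorting looks at the changing bonds and at which of them share an atom, at nothing beyond in the molecule; the members hold up to 10 non-hydrogen atoms.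

Now put those changes on the labels. The carboxylic acid group passes from C6 to C9: C1-C9 forms and C1-C6 breaks. C9-O7 drops to a single bond, and C9-C6 rises to a double bond. At the saddle point, C1, C6 and C9 form a ring of three atoms, with O7 outside it. The product has a new carbon-carbon double bond between C6 and C9. C9 now bears a hydroxyl group and the carboxylic acid group, C6 bears the amino group and a hydrogen, and the formal charges of the reactant are gone.

The two barriers are taken from the minimum at the reactant end of the path; one level serves throughout, B3LYP-D3(BJ)/def2-SVP in the gas phase, for geometries and harmonic frequencies too; in this class one molecule passes through the saddle point. Zero-point energy is what a molecule's vibrations keep at absolute zero; a barrier takes in its change from starting point to saddle point. A correction of -0.7 kcal/mol leads from this step's barrier of 9.0 kcal/mol in electronic energy to 8.3 kcal/mol with zero-point energy. Counted over 46 of the class's steps, the correction has a median of -1.1 kcal/mol; the middle four fifths reach from -1.9 kcal/mol to -0.7 kcal/mol; the step told here lies at the upper end of that range. A margin of 0.8 kcal/mol around the electronic barrier less 1.1 kcal/mol took in at least four in five of these steps: keep it for a further step. What the median correction gives here, 7.9 kcal/mol, misses the computed 8.3 kcal/mol by 0.4 kcal/mol: inside the margin.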